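`[Au+:5]<-1(<-[P:3](c2ccccc2-c2ccccc2)(C(C)(C)C)C(C)(C)C)<-[C:2](#[C:4]1c1c(ccc(-c2nc(cc(c2)Cl)C(=O)Nc2nn[nH]n2)c1)[NH2:1])C`

Next to Au5 sit P3 and the alkyne C4-C2: C2 carries a methyl group, and C4 carries a benzene ring. That ring bears the amine N1 on the carbon beside the one bonded to C4, and on the carbon opposite N1 it bears a pyridine ring with a chlorine and an amide, whose nitrogen leads on to a tetrazole ring. You asked what happens in this step, and here it is: `[Au+:5]<-1(<-[P:3](c2ccccc2-c2ccccc2)(C(C)(C)C)C(C)(C)C)<-[C:2](#[C:4]1c1c(ccc(-c2nc(cc(c2)Cl)C(=O)Nc2nn[nH]n2)c1)[NH2:1])C>>[Au:5]([C:4]1c2c(ccc(c2)-c2cc(Cl)cc(C(Nc3nn[nH]n3)=O)n2)[NH2+:1][C:2]=1C)<-[P:3](c1ccccc1-c1ccccc1)(C(C)(C)C)C(C)(C)C`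

Arrows mark atoms through which ligands lend electrons to the metal, and arrows from neighbouring carbons stand for one side-on hold. At the start Au5 bears a biphenylyl di-tert-butylphosphine. The whole holds one positive charge overall, and the counterion was left out. The origin of both energies and geometries is the neural network potential OrbMol v2.

Now follow the atoms. By the drawing, C2-N1 forms while Au5-C2 breaks. N1 keeps both its hydrogens at the end of the step, and Au5 stays bonded to C4 and P3. The new ring holds N1, C2, C4 and two carbons of the benzene ring, and C2 keeps its methyl group. The step is the closure of a five-membered ring by a neighbouring heteroatom on a gold-bound alkyne.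

The drawing gives the bonds and leaves the geometry open, and that is where your question gets interesting. How far apart are N1 and C2 when the path reaches its top? How does Au5 let go of C2, and how firmly does it take C4? What becomes of the C4-C2 link, and of the angle at Au5? And what does the whole move cost in energy?

Take N1 and C2 first. C2-N1 moves from 2.27 Å at the saddle point to 1.52 Å in the product form. Then watch the metal. Au5-C2 reads 2.77 Å at the transition state, against 2.28 Å in the reactant form and 3.09 Å in the product form, and Au5-C4 moves from 2.27 Å through 2.10 Å at the saddle point to 2.06 Å. The angle Au5-C4-C2 goes from 75° through 109° in the transition state to 129°. The alkyne link comes next. C4-C2 is 1.23 Å in the reactant form, 1.26 Å in the transition state and 1.33 Å in the product form. Last, look at the phosphine side. Au5-P3 runs from 2.33 Å through 2.32 Å in the transition structure to 2.33 Å, and the angle P3-Au5-C4 moves from 173° at the transition state to 175° in the product form.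

Now the energies. OrbMol v2 was fitted to ωB97M-V/def2-TZVPD, and a small network taught at this level on like steps corrected the electronic energies. Zero-point energy is left out of the electronic energies. Numbers mean gas-phase electronic energy, measured from the starting minimum. The path passes over a saddle point 15.1 kcal/mol above the start. The path started from a single starting conformer. The second minimum sits 3.3 kcal/mol below the first. The remaining steps of the cycle were not computed.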